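A: In `C[Si](C)(C)O[C@H:5]1[C:7](C)=[CH:4][C:1]1=O>>C[Si](C)(C)O/[CH:5]=[C:7](/C)[CH:4]=[C:1]=O`, the trimethylsiloxy group sits on C5, right beside the carbonyl carbon C1. C5 also bears one hydrogen. The methyl group sits on C7, and C4 carries one hydrogen. The molecule holds a four-membered carbon ring.

B: Which bonds have to change?

A: C1-C5 breaks. C1-C4 rises to a double bond, C7-C5 rises to a double bond, and C4-C7 drops to a single bond. As drawn, from left to right, this step is an electrocyclic ring opening of a cyclobutenone to a vinylketene.

B: What would one expect from those groups, before any calculation?

A: The forecaster reasoned that the oxygen on C5 would ease the breaking of C1-C5. It expected a barrier below that of the unsubstituted cyclobutenone.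

B: And the energy of the product?

A: The forecaster judged that losing a ring bond and forming a ketene would cost energy. It expected the opened ring and the conjugation of the oxygen into the ketene to repay that cost. The forecaster concluded that the product would lie close to the reactant in energy and slightly below it.

B: Then to the calculation. How high is the climb?

A: What follows is electronic energy at ωB97M-V/def2-TZVP on geometries from B3LYP-D3(BJ)/def2-SVP in the gas phase wherever nothing else is named, with each barrier counted from the minimum at the reactant end of the path. The ring opening faces a 38.9 kcal/mol barrier in electronic energy above the minimum at the reactant end of the path at ωB97M-V/def2-TZVP//B3LYP-D3(BJ)/def2-SVP in the gas phase. For the climb, the blind forecast of 26.0 kcal/mol for the barrier in electronic energy above the minimum at the reactant end of the path at ωB97M-V/def2-TZVP//B3LYP-D3(BJ)/def2-SVP in the gas phase came out 12.9 kcal/mol too low.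

B: Now the other kinds of energy. What comes first?

A: Zero-point energy is the energy of vibration that a molecule retains even in its ground state. With it, the opening faces a 36.9 kcal/mol barrier in electronic energy with zero-point energy above the minimum at the reactant end of the path at ωB97M-V/def2-TZVP//B3LYP-D3(BJ)/def2-SVP in the gas phase.

B: And enthalpy?

A: The calculation arrives at a 37.0 kcal/mol barrier in enthalpy above the minimum at the reactant end of the path at ωB97M-V/def2-TZVP//B3LYP-D3(BJ)/def2-SVP in the gas phase.

B: Free energy next?

A: The harmonic treatment yields a 36.8 kcal/mol barrier in free energy (harmonic, 1 atm) above the minimum at the reactant end of the path at ωB97M-V/def2-TZVP//B3LYP-D3(BJ)/def2-SVP in the gas phase. Going from electronic energy to free energy (harmonic, 1 atm) at B3LYP-D3(BJ)/def2-SVP in the gas phase lowers the barrier, counted from the minimum at the reactant end of the path, by 2.2 kcal/mol.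

B: What about the low modes?

A: Their treatment yields a 36.8 kcal/mol barrier in free energy (low modes after Grimme, 1 atm) above the minimum at the reactant end of the path at ωB97M-V/def2-TZVP//B3LYP-D3(BJ)/def2-SVP in the gas phase.

B: And the standard state?

A: The harmonic treatment then has a 36.8 kcal/mol barrier in free energy (harmonic, 1 M) above the minimum at the reactant end of the path at ωB97M-V/def2-TZVP//B3LYP-D3(BJ)/def2-SVP in the gas phase. The low-mode treatment has a 36.8 kcal/mol barrier in free energy (low modes after Grimme, 1 M) above the minimum at the reactant end of the path at ωB97M-V/def2-TZVP//B3LYP-D3(BJ)/def2-SVP in the gas phase.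

B: Where does the step lead?

A: The opening ends with a -5.2 kcal/mol reaction energy in electronic energy between the minima at the two ends of the path at B3LYP-D3(BJ)/def2-SVP in the gas phase. It also ends with a -2.6 kcal/mol reaction energy in electronic energy between the minima at the two ends of the path at ωB97M-V/def2-TZVP//B3LYP-D3(BJ)/def2-SVP in the gas phase.

B: And the forecast for that end of the path?

A: The blind forecast of -3.0 kcal/mol for the reaction energy in electronic energy between the minima at the two ends of the path at ωB97M-V/def2-TZVP//B3LYP-D3(BJ)/def2-SVP in the gas phase came out 0.4 kcal/mol too low, which counts as a hit.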